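`c1(Cl)c(N(C[C:3](=[O:4])[NH:1][c:2]2[cH:6]ccnc2F)S(C)(=O)=O)cccc1`

Start with what stays the same on both sides of the step: the sulfonamide nitrogen with its methylsulfonyl group and its chlorophenyl ring, the methylene arm, and the fluoropyridine ring that carries C2. Here is the whole molecule, drawn once for start and end alike: `c1(Cl)c(N(C[C:3](=[O:4])[NH:1][c:2]2[cH:6]ccnc2F)S(C)(=O)=O)cccc1`. Read the moving part off the drawing: C3-N1 joins the carbonyl carbon to N1, which holds H1 and the ring atom C2. What kind of step is this? No bond forms or breaks: this is a rotation about the carbon-nitrogen bond in an N-aryl amide. The numbers further down all come from one place. Behind both energies and geometries stands OrbMol v2, which is a neural network potential.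

The forecaster, holding only the drawing, read the start as the less favoured cis arrangement of a secondary amide, with H1 on the side of O4 and the ring carrying C2 pressing on the methylene arm on C3. The end looked like the usual trans arrangement, where C2 sat beside O4, the ring could stay flat, the hydrogen on C6 touched O4 weakly, and H1 could reach a sulfonyl oxygen. The forecaster therefore placed the start well above the end and took the barrier as a climb from a raised minimum. A simple amide set the reference, and here the aryl group competed for the lone pair on N1 while the electron-poor fluoropyridine ring weakened the double-bond character of C3-N1. The same ring, the forecaster reasoned, also eased the twisted saddle, where the freed lone pair could lean into it. At the saddle N1 was pictured pyramidalising somewhat and C3-N1 stretching toward a single-bond length, held slightly short of a full amine-type bond by the ring and the acyl carbon.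

Hold that forecast in mind and turn to the calculation. The potential mimics ωB97M-V/def2-TZVPD. Take the energies first, and fix your yardstick. The scale is gas-phase electronic energy, from the first minimum, except where stated. How tall is the step? The path demands a climb of 12.2 kcal/mol in electronic energy to the saddle point and carries a free energy barrier of 12.6 kcal/mol at 298 K (low modes after Grimme). The path started from a single starting conformer. Now set the forecast beside the result. The guess for the barrier in electronic energy, 12.0 kcal/mol, turned out 0.2 kcal/mol too low. How do the two ends compare? The end minus the start is -0.4 kcal/mol in electronic energy, too little to call one the lower. In free energy at 298 K, end minus start is -1.0 kcal/mol. At this level the two ends lie closer in energy than the forecaster expected.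

Now follow the atoms, and keep your eye on H1 and C2, the two partners of N1 that carry the story. The side of O4 is held by H1 at the outset and by C2 at the finish. The torsion O4-C3-N1-H1 reads 57° at the top, against about -5° at the outset and about 180° at the finish. The dihedral angle O4-C3-N1-C2 runs from about -165° through -70° at the top to about -5°. At the top H1 and C2 straddle the carbonyl plane and lean toward O4. What happens to the axis? C3-N1 measures 1.45 Å at the top, against 1.37 Å at the outset and 1.37 Å at the finish. For the axis at the transition state the guess stood at 1.44 Å, 0.01 Å too short. Then take the nitrogen and the carbonyl in turn. The sum of the three bond angles at N1 moves from 357° through about 335° at the top to 360°, while C3-O4 moves from 1.21 Å through 1.20 Å at the top to 1.21 Å. Does the ring stay still? A turn about N1-C2 comes with the motion: at the outset the twist about N1-C2 (zero when flat) is about 60°, at the top about 35°, at the finish about 65°. The guess that the ring could stay flat at the finish did not hold for the conformer computed. Only one of the two ways over the top was computed.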